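The question: when the azide `[N-:1]=[N+:6]=[N:7]c1cccc(Cl)c1` meets the alkyne `C[C:2]#[C:8]C(F)F`, which two ring closures are open to them, and how do the two paths compare?

Both paths start from these same two molecules, and what differs between them is the pairing of the ends. In the azide, N7 carries the chlorophenyl ring, N6 stands in the middle and N1 is the terminal nitrogen. In the alkyne, C2 carries the methyl group and C8 carries the difluoromethyl group. Each end of the azide can therefore meet either end of the alkyne.

Path 1 is drawn as `Clc1cccc([N:7]=[N+:6]=[N-:1])c1.C[C:2]#[C:8]C(F)F>>C[c:2]1[n:7](-c2cccc(Cl)c2)[n:6][n:1][c:8]1C(F)F`. Here N7-C2 forms and N1-C8 forms, and in the product the methyl-bearing carbon is bonded to the nitrogen that carries the chlorophenyl ring. Path 2 is drawn as `Clc1cccc([N:7]=[N+:6]=[N-:1])c1.C[C:2]#[C:8]C(F)F>>C[c:2]1[n:1][n:6][n:7](-c2cccc(Cl)c2)[c:8]1C(F)F`. Here N7-C8 forms and N1-C2 forms, and in the product the difluoromethyl-bearing carbon is bonded to that nitrogen. Both products hold a ring of five atoms, three nitrogens and two carbons. In both, C2-C8 is a ring bond, drawn in the alkyne as a triple bond.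

Three things are open. How far have the new bonds come at each transition state? How high is each barrier? And what, at the level of individual atoms, tells the two transition states apart?

The bond orders are of Wiberg's kind, in the IAO basis and the charges are IAO charges, at B3LYP-D3(BJ)/def2-SVP.

Take path 1. The reacting atoms N7, N6, N1, C8 and C2 form a ring of five atoms at the saddle point. In the optimised structure, N7-C2 has made 19% of its change in bond order at the transition state of path 1, and N1-C8 has made 24% of its change in bond order. Path 2 pairs the atoms the other way, and there N7-C8 has made 21% of its change in bond order at the transition state of path 2, while N1-C2 has made 24% of its change in bond order. And where does each saddle point stand along its own path? The transition state is early in both paths.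

With both structures in view, the energies come in. The level is ωB97M-V/def2-TZVP//B3LYP-D3(BJ)/def2-SVP in the gas phase, the energies are given in electronic energy and a barrier is counted from the complex of the two partners, unless something else is named. Each path has its barrier, and the barrier in electronic energy above the complex of the two partners at ωB97M-V/def2-TZVP//B3LYP-D3(BJ)/def2-SVP in the gas phase on path 2, 24.7 kcal/mol, and that on path 1, 24.7 kcal/mol, are about the same. Stated as a gap, the barrier in electronic energy above the complex of the two partners at ωB97M-V/def2-TZVP//B3LYP-D3(BJ)/def2-SVP in the gas phase of path 1 and that of path 2 lie 0.0 kcal/mol apart, which counts as about the same. For the verdict, path 2 and path 1 lie too close to name a winner.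

What then tells the transition states apart? Has either new bond pulled ahead on path 2? At the transition state of path 2, N1-C2 and N7-C8 are about equally far along. The charges are the next thing to ask about, beginning with the two azide nitrogens that take up new bonds. The two paths are about the same in the charge on N7 and the charge on N1, all at the transition state. The alkyne carbons come next. The optimised structure carries a charge of 0.04 e on C2 at the transition state of path 1 and a charge of -0.11 e on C8. Beside these stand a charge of 0.01 e on C2 at the transition state of path 2 and a charge of -0.08 e on C8.

Beyond the saddle points lie the two ring products, which differ only in where the methyl and difluoromethyl groups stand on the ring. For these two minima, the reaction energy in electronic energy between the minima at the two ends of the path at ωB97M-V/def2-TZVP//B3LYP-D3(BJ)/def2-SVP in the gas phase on path 2, -64.9 kcal/mol, is higher than that on path 1, -68.1 kcal/mol.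

A further pair of barriers remains for the reader to set beside the first. The calculation has a barrier on path 1 of 21.5 kcal/mol in electronic energy above the complex of the two partners at B3LYP-D3(BJ)/def2-SVP in the gas phase. Next to it stands a barrier on path 2 of 20.4 kcal/mol in electronic energy above the complex of the two partners at B3LYP-D3(BJ)/def2-SVP in the gas phase.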